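The trifluoromethyl member is drawn as `CCC(=O)[N-:3][N+:7](C)=[CH2:8].FC(F)(F)C[C:4]#[CH:2]>>CCC(=O)[N:3]1[N:7](C)[CH2:8][CH:2]=[C:4]1CC(F)(F)F`, and the trifluoromethoxy member as `CCC(=O)[N-:3][N+:7](C)=[CH2:8].FC(F)(F)OC[C:4]#[CH:2]>>CCC(=O)[N:3]1[N:7](C)[CH2:8][CH:2]=[C:4]1COC(F)(F)F`. Read from left to right, both reactions drawn here are of one class: each is a 1,3-dipolar cycloaddition of an azomethine imine to an alkyne.

A single change separates the two drawings: a trifluoromethyl group in the trifluoromethyl member stands where a trifluoromethoxy group stands in the trifluoromethoxy member, and every other atom is common to both. The azomethine imine is the same molecule in both reactions. Its chain runs from the methylene carbon C8 through N7 to N3. N7 carries the formal positive charge and a methyl group, and is joined to C8 by a double bond. N3 carries the formal negative charge and a propanoyl group. The partner in each reaction is a terminal alkyne, with C2 bearing the hydrogen and C4 bearing the side chain. In both reactions two bonds form: C8-C2 and N3-C4. No bond is drawn as broken. C8-N7 drops to a single bond, and C2-C4, triple in the alkyne, is drawn double in the product. The changed group is attached to the side-chain methylene carbon, and that methylene is bonded to C4. The methylene therefore stands between the group and C4, and the group sits on no atom that gains a bond. Each product has a five-membered ring of N3, N7, C8, C2 and C4, with the side chain on C4 still bearing the changed group.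

The geometries come from B3LYP-D3(BJ)/def2-SVP for both levels; which barrier is the lower is said only for gaps over 1.0 kcal/mol; a barrier means, for both members, the height above the separated molecules; all barriers here are electronic energies in the gas phase.

At B3LYP-D3(BJ)/def2-SVP the barrier is 7.0 kcal/mol for the trifluoromethyl member and 4.2 kcal/mol for the trifluoromethoxy member; between the two lies a gap of 2.8 kcal/mol, the trifluoromethoxy member being the lower.

For the trifluoromethyl member the barrier at B3LYP-D3(BJ)/def2-TZVP is 10.4 kcal/mol, for the trifluoromethoxy member it is 9.3 kcal/mol: the trifluoromethoxy member has the lower barrier, by 1.1 kcal/mol.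

Set against B3LYP-D3(BJ)/def2-SVP, B3LYP-D3(BJ)/def2-TZVP moves the trifluoromethyl member's barrier by +3.4 kcal/mol and the trifluoromethoxy member's by +5.1 kcal/mol: the gap (the trifluoromethoxy member's barrier less the trifluoromethyl member's) goes from -2.8 kcal/mol to -1.1 kcal/mol and so moves by 1.7 kcal/mol.

Across 150 counted pairs of 171 reactions in this class, 4.1 kcal/mol is the median size of a barrier's move and 0.2 kcal/mol that of a gap's; eight of ten gaps move by 0.7 kcal/mol or less; of the 104 pairs with a called gap at B3LYP-D3(BJ)/def2-SVP the order is the same at B3LYP-D3(BJ)/def2-TZVP for 94, the other way round for 1 and too close to call for 9; this pair is among those counted.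

For a further pair of this class, the gap at B3LYP-D3(BJ)/def2-TZVP is estimated as the gap at B3LYP-D3(BJ)/def2-SVP, plus or minus 0.7 kcal/mol in eight cases of ten; a single barrier is another matter: its median move, 4.1 kcal/mol, is at least twice the gap's, 0.2 kcal/mol; what is counted is what the change of level does to a pair's gap, not the error of either level.

The gap of this pair moves by 1.7 kcal/mol, which lies beyond the 0.7 kcal/mol that covers eight cases of ten; the order of the two holds, with the trifluoromethoxy member the lower at B3LYP-D3(BJ)/def2-SVP as at B3LYP-D3(BJ)/def2-TZVP.

How often such an estimate holds was counted on some computed cases of the class; for further cases it may hold less often.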